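The alkyne `[CH:8]#[C:1]C(C)(C)C(C)C` is terminal: C8 carries a hydrogen, and C1 carries a quaternary carbon with two methyl groups and an isopropyl group. In `Cl[B:5](Cl)[Cl:9]` the boron atom B5 carries three chlorine atoms, and one of them is labelled Cl9. The reaction as drawn is `CC(C)C(C)(C)[C:1]#[CH:8].Cl[B:5](Cl)[Cl:9]>>CC(C)C(C)(C)/[C:1](=[CH:8]/[Cl:9])[B:5](Cl)Cl`. The step drawn here, read from left to right, is a haloboration of an alkyne, boron and the halogen adding to one side over four centres. The drawing names the changes: C1-B5 forms, C8-Cl9 forms and B5-Cl9 breaks, while C1-C8 drops to a double bond. In the product B5 keeps its two other chlorine atoms, and C8 carries Cl9 and its hydrogen.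

Several questions open from here. How high does the saddle point of this step lie? From which starting point is that height counted? How far does the number move with the level of theory, and with a surrounding medium? Where does the path end?

The answers need a convention: what follows is electronic energy at ωB97M-V/def2-TZVP on geometries from B3LYP-D3(BJ)/def2-SVP in the gas phase, with each barrier counted from the separated molecules, wherever nothing else is named. For this saddle point the calculation gives a 17.8 kcal/mol barrier above the separated molecules, in electronic energy at ωB97M-V/def2-TZVP//B3LYP-D3(BJ)/def2-SVP in the gas phase. At the reactant end of the path the two partners also form a complex, and that minimum is a starting point of its own. Taking that minimum as the zero, the same saddle point carries a 22.1 kcal/mol barrier above the complex of the two partners, in electronic energy at ωB97M-V/def2-TZVP//B3LYP-D3(BJ)/def2-SVP in the gas phase. The two zeros also lie apart at the level of the geometries: counted from the complex of the two partners the barrier in electronic energy at B3LYP-D3(BJ)/def2-SVP in the gas phase is 6.7 kcal/mol higher than counted from the separated molecules. One caution: in a basis of this size each partner borrows the other's basis functions once the two are close, which lowers the complex and the transition state by a few kcal/mol against the separated molecules (basis-set superposition).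

The next question concerns the level of theory, with all the structures left as they are. With the saddle point and the minima on both sides kept as optimised at B3LYP-D3(BJ)/def2-SVP, the barrier in electronic energy above the separated molecules in the gas phase comes to 12.7 kcal/mol at B3LYP-D3(BJ)/def2-SVP, 18.0 kcal/mol at B3LYP-D3(BJ)/def2-TZVP, 17.8 kcal/mol at M06-2X/6-311+G(d,p), 15.2 kcal/mol at ωB97X-D/def2-SVP and 17.8 kcal/mol at ωB97M-V/def2-TZVP. Each of the other levels has a shift of its own against the level of the geometries. Going from B3LYP-D3(BJ)/def2-SVP to B3LYP-D3(BJ)/def2-TZVP//B3LYP-D3(BJ)/def2-SVP, in electronic energy in the gas phase, raises the barrier, counted from the separated molecules, by 5.3 kcal/mol. Next in the series, going from B3LYP-D3(BJ)/def2-SVP to M06-2X/6-311+G(d,p)//B3LYP-D3(BJ)/def2-SVP, in electronic energy in the gas phase, raises the barrier, counted from the separated molecules, by 5.1 kcal/mol. Last of the three, going from B3LYP-D3(BJ)/def2-SVP to ωB97X-D/def2-SVP//B3LYP-D3(BJ)/def2-SVP, in electronic energy in the gas phase, raises the barrier, counted from the separated molecules, by 2.5 kcal/mol.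

A surrounding continuum is the remaining change, and two media with two models each are available for it. For the first medium, going from the gas phase to a conductor-like polarizable continuum model of toluene at B3LYP-D3(BJ)/def2-SVP, in electronic energy, lowers the barrier, counted from the separated molecules, by 1.9 kcal/mol, and going from the gas phase to the SMD (solvation model based on density) continuum model of toluene at B3LYP-D3(BJ)/def2-SVP, in electronic energy, lowers the barrier, counted from the separated molecules, by 1.4 kcal/mol. For the second medium, going from the gas phase to a conductor-like polarizable continuum model of acetonitrile at B3LYP-D3(BJ)/def2-SVP, in electronic energy, lowers the barrier, counted from the separated molecules, by 3.7 kcal/mol, and going from the gas phase to the SMD (solvation model based on density) continuum model of acetonitrile at B3LYP-D3(BJ)/def2-SVP, in electronic energy, lowers the barrier, counted from the separated molecules, by 3.8 kcal/mol.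

What remains is the far end of the path, at the product. The step shows a reaction energy of -8.0 kcal/mol between the minima at the two ends of the path, in electronic energy at ωB97M-V/def2-TZVP//B3LYP-D3(BJ)/def2-SVP in the gas phase. The path also has a reaction energy of -9.6 kcal/mol between the minima at the two ends of the path, in electronic energy at B3LYP-D3(BJ)/def2-SVP in the gas phase.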